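`C=[N:9][C:2](=C)C.N[CH:4]=[O:7]`

The reacting carbon C2 carries a methyl group and a double bond to a methylene carbon, and the reacting carbon C4 carries an amino group, a hydrogen and a double bond to O7, as the drawn reaction shows: `C=[N:9][C:2](=C)C.N[CH:4]=[O:7]>>C=[N:9][CH:4](N)[O:7][C:2](=C)C`. The steps classed with this one are steps that start from two molecules, taken from a public data set and computed anew; they share one pattern of bonds with it: a carbon-nitrogen bond forms, a carbon-oxygen bond forms, a carbon-nitrogen bond breaks and a carbon-oxygen double bond becomes a single bond. For the class it counts which bonds change and which of them share an atom, nothing else in the molecules; no member has more than 10 non-hydrogen atoms. The molecule `C=[N:9][C:2](=C)C` is an azadiene, an open chain in which N9 is bound singly to C2 and doubly to a second methylene carbon, and N9 bears no hydrogen. The molecule `N[CH:4]=[O:7]` is formamide, an open molecule in which O7 is terminal and bound to C4 alone. Neither molecule carries a formal charge as drawn. In the step, N9-C4 forms, C2-O7 forms, C2-N9 breaks and C4-O7 drops to a single bond. At the saddle point the reacting atoms N9, C4, O7 and C2 form a ring of four atoms. The product is `C=[N:9][CH:4](N)[O:7][C:2](=C)C`. Its new oxygen bridge places O7 between C4 and C2, and C2 now bears O7 in place of N9. The saturated carbon C4 now bears four different partners: N9, O7, the amino group and its hydrogen. One level throughout, B3LYP-D3(BJ)/def2-SVP, geometries and harmonic frequencies included; 298.15 K, ideal gases at 1 atm each; in this class two molecules meet at the saddle point; each barrier is taken from the separated molecules. The Gibbs free energy of activation is the electronic barrier plus the changes in zero-point energy and thermal enthalpy, plus the entropy term, which is minus the temperature times the change in entropy. +13.3 kcal/mol: that is the correction of this step, whose barrier is 59.9 kcal/mol in electronic energy and 73.2 kcal/mol in free energy. Taken alone the entropy term amounts to +13.1 kcal/mol; joining two freely moving molecules into one unit at the saddle point trades translation and rotation for vibration. Four in five of 120 counted steps of the class show a correction from +11.8 kcal/mol to +15.4 kcal/mol, median +14.0 kcal/mol; this step's correction lies inside that range. On a further step of the class add 14.0 kcal/mol to the electronic barrier and keep a margin of 2.2 kcal/mol: that held in at least four of five counted steps. On this step the rule predicts 73.9 kcal/mol, the calculation finds 73.2 kcal/mol, 0.7 kcal/mol away, inside the margin.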